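Start with the drawing, which for the trifluoromethyl reaction is `C/[N+:3]([CH2-:2])=[CH:9]/c1ccc(F)cc1.FC(F)(F)[CH:4]=[CH2:7]>>C[N:3]1[CH2:2][C@H:4](C(F)(F)F)[CH2:7][C@@H:9]1c1ccc(F)cc1`. The ylide `[CH2-:2]/[N+:3](C)=[CH:9]\c1ccc(F)cc1` has a methyl group on N3, a bare methylene end at C2 and a fluorophenyl ring on C9. The alkene `[CH2:7]=[CH:4]C(F)(F)F` has a bare methylene end at C7 and the trifluoromethyl group on C4. In the other member the alkene is `[CH2:7]=[CH:4]C`, with a methyl group on C4 and everything else alike. C2-C4 forms at one end and C9-C7 forms at the other, so a five-membered ring closes. The one change therefore sits on an atom that gains a bond.

The forecaster reasoned that the ylide's highest filled orbital would lead the interaction, and that the barrier would hang on how low the alkene's empty orbital would lie. A methyl group should raise that empty orbital slightly and should leave its alkene sluggish. A trifluoromethyl group should lower that orbital substantially. The forecaster judged that the size of the trifluoromethyl group would cost little beside this electronic gain. The forecaster expected the trifluoromethyl member to have the clearly lower barrier, with the gap set mostly by orbital lowering and charge stabilization.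

What follows is electronic energy at ωB97M-V/def2-TZVP on geometries from B3LYP-D3(BJ)/def2-SVP in the gas phase wherever nothing else is named, with each barrier counted from the separated molecules. The blind forecast that the trifluoromethyl member would have the lower barrier holds: the barrier in electronic energy above the separated molecules at ωB97M-V/def2-TZVP//B3LYP-D3(BJ)/def2-SVP in the gas phase for the methyl member, 2.1 kcal/mol, is higher than that for the trifluoromethyl member, -3.9 kcal/mol. Now the size of the gap. The blind forecast of 5.0 kcal/mol for the gap by which the trifluoromethyl member would lie below the other, both barriers taken in electronic energy above the separated molecules at ωB97M-V/def2-TZVP//B3LYP-D3(BJ)/def2-SVP in the gas phase, came out 1.0 kcal/mol too small, which counts as a hit. In the calculation, the barrier in electronic energy above the separated molecules at ωB97M-V/def2-TZVP//B3LYP-D3(BJ)/def2-SVP in the gas phase of the trifluoromethyl member lies 6.0 kcal/mol below that of the methyl member.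

Next come the two transition states. Each one in the calculation is exo, with the reacting atoms in a ring of five. By bond order is meant the Wiberg bond order in the IAO basis, by charge the IAO charge, at B3LYP-D3(BJ)/def2-SVP.

The group stands on C4. The next bond to ask about is C2-C4. The share of its change in bond order that C2-C4 has made at the transition state of the methyl member, 28%, is larger than that at the transition state of the trifluoromethyl member, 19%. Its partner is C9-C7, at the other end of the alkene. The share of its change in bond order that C9-C7 has made at the transition state of the trifluoromethyl member, 19%, is smaller than that at the transition state of the methyl member, 25%. Taking each member alone, C2-C4 and C9-C7 are about equally far along at the transition state of the methyl member, and at the transition state of the trifluoromethyl member, C9-C7 and C2-C4 are about equally far along. As for the place on the path, the transition state is early in both members.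

Turning to the two alkene carbons, the charge on C4 at the transition state of the methyl member, -0.14 e, is more positive than that at the transition state of the trifluoromethyl member, -0.23 e, and the charge on C7 at the transition state of the methyl member, -0.32 e, is more negative than that at the transition state of the trifluoromethyl member, -0.29 e. On the ylide side, the two members are about the same in the charge on C9 and the charge on C2, all at the transition state.

The step ends at the ring, drawn for the trifluoromethyl member as `CN1C[C@H](C(F)(F)F)C[C@@H]1c1ccc(F)cc1`. For the energy of that whole change, the reaction energy in electronic energy between the separate, relaxed molecules of the two sides at ωB97M-V/def2-TZVP//B3LYP-D3(BJ)/def2-SVP in the gas phase for the methyl member, -72.2 kcal/mol, is higher than that for the trifluoromethyl member, -76.7 kcal/mol. Finally, on the geometries themselves, the barrier in electronic energy above the separated molecules at B3LYP-D3(BJ)/def2-SVP in the gas phase for the methyl member, 0.0 kcal/mol, is higher than that for the trifluoromethyl member, -6.7 kcal/mol.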